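On seeing `Fc1ccccc1[C:4]([CH:5]=[C:9]=[O:8])=[O:1].C[C:10]#[C:7]C>>C[c:10]1[o:1][c:4](-c2ccccc2F)[cH:5][c:9](=[O:8])[c:7]1C`, the forecaster thought at once of the central ketene carbon C9 as the place where the alkyne should strike. Hold that thought and read the drawing with me. As drawn, from left to right, this step is a [4+2] cycloaddition of an alpha-oxoketene with an alkyne to a 4H-pyran-4-one. Partner A is `[O:8]=[C:9]=[CH:5][C:4](=[O:1])c1ccccc1F`, which bears O1, C4, C5, O8 and C9, and partner B is `C[C:10]#[C:7]C`, which bears C7 and C10. In partner A you see O1 double-bonded to C4, C4 joined to the fluorophenyl ring and to C5, and C5 double-bonded to C9, which carries O8. Partner B is a short chain: a methyl group on C7, a methyl group on C10, and a triple bond between those two carbons. Which bonds must form? You can read them off the drawing: O1-C10 and C9-C7. Count round the product and you meet a six-membered ring with one oxygen in it.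

So what would somebody reason who has only this drawing? The forecaster reasoned that C9 was the most electrophilic site in the molecule, sitting between two cumulated pi bonds and pulled on by O8 and the aryl ketone. The forecaster expected the electron-rich pi bond of the alkyne to attack there, and it argued that this attack would be the driving interaction. And the oxygen end? O1 was thought to be a weak nucleophile toward an alkyne carbon. The forecaster inferred that O1-C10 would trail well behind C9-C7. The forecaster pictured two very unequal bonds at the transition state, with O1-C10 considerably longer than C9-C7.

How high should the climb be? The forecaster judged that the alkyne was unactivated and that its methyl groups would give only mild electron donation. It reasoned that alkynes would be harder partners than alkenes because their pi bond was less polarisable and bending their linear carbons would cost energy. The forecaster guessed a figure for that climb from the complex of the two partners. And where should the transition state sit? The forecaster concluded that a much lower product and a second bond still far from formed would put it central along the path.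

Now turn to the calculation, and begin with the saddle point itself, which has a single imaginary frequency of 342i cm-1. What motion carries the molecule across it? C9-C7 makes up 85% of the stretching of the two forming bonds in the imaginary mode, and O1-C10 makes up 15% of the stretching of the two forming bonds in the imaginary mode. Take the carbon-carbon contact next, where the optimised structure has C9-C7 measuring 1.89 Å at the transition state. The forecast of 2.10 Å for C9-C7 was 0.21 Å too long. Move to the oxygen end and you find O1-C10 measuring 2.37 Å. The forecast of 2.60 Å for O1-C10 was 0.23 Å too long. For scale, look at the finished ring, with C9-C7 measuring 1.48 Å at the product end of the path and O1-C10 measuring 1.36 Å.

Distances are one measure, and electrons are another. The bond orders are of Wiberg's kind, in the IAO basis and the charges are IAO charges. In the two forming bonds you read a bond order of 0.46 for C9-C7 at the transition state and a bond order of 0.11 for O1-C10. Along the chain of partner A you see a bond order of 1.24 for C4-C5, a bond order of 1.40 for C5-C9 and a bond order of 1.58 for O1-C4. At the ketene oxygen and in the alkyne you see a bond order of 1.84 for O8-C9 and a bond order of 2.31 for C10-C7.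

What about charge? Partner A has taken up 0.30 e of charge at the transition state, and partner B has given up 0.30 e of charge at the transition state. On the alkyne carbons, the calculation has -0.06 e on C10 at the reactant end of the path, then 0.15 e on C10 at the transition state. Its neighbour has -0.07 e on C7 at the reactant end of the path, then -0.06 e on C7 at the transition state.

How far have the new bonds come? C9-C7 stands at 44% of its change in bond order, and O1-C10 stands at 11% of its change in bond order. The two forming bonds have made 27% of their change in bond order on average. The blind forecast that the transition state would be central does not hold: this is an early transition state. And the course of the whole path? Along the path the bonds change in one stage, and along the path O1-C10 lags behind C9-C7.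

That leaves the energies, so you need their convention. The level is B3LYP-D3(BJ)/def2-SVP in the gas phase and the energies are given in free energy (harmonic, 1 M), unless something else is named; a barrier is counted from the complex of the two partners. The whole step comes out with a reaction energy of -44.5 kcal/mol in free energy (harmonic, 1 M) between the minima at the two ends of the path at B3LYP-D3(BJ)/def2-SVP in the gas phase. And the climb? The calculation gives a barrier in free energy (harmonic, 1 M) above the complex of the two partners at B3LYP-D3(BJ)/def2-SVP in the gas phase that comes to 25.5 kcal/mol. The blind forecast of 27.0 kcal/mol for the barrier in free energy (harmonic, 1 M) above the complex of the two partners at B3LYP-D3(BJ)/def2-SVP in the gas phase was 1.5 kcal/mol too high, which counts as a hit.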